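What can you say about this barrier before anything is computed for this molecule? Let us begin where you have to begin, with the drawings. The reactant is `Oc1cn[nH]c1`, written with labels as `Oc1c[nH][n:6][cH:1]1`. You see a ring of five atoms: three carbons and two nitrogens that stand side by side. One of the carbons carries a hydroxyl group, and one of the nitrogens carries a hydrogen. The other nitrogen, N6, carries none. Its neighbour in the ring is the carbon C1, and C1 holds the hydrogen H1.

Now look at the product, `Oc1[cH+][nH][nH:6][c-:1]1`. Where has H1 gone? It sits on N6. Both nitrogens now bear a hydrogen, C1 is drawn with a negative formal charge, and the ring carbon on the other side of the hydroxyl-bearing carbon is drawn with a positive one. Two bonds change, then. C1-H1 breaks. N6-H1 forms. And what do the reacting atoms look like on the way? C1 and N6 are direct neighbours, so H1 moves from one atom to the atom next door, and C1, H1 and N6 form a ring of three atoms at the transition state.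

How high is that passage for this molecule? A word on conventions comes before the energy: unless something else is named, an energy here is an electronic energy at ωB97M-V/def2-TZVP on geometries from B3LYP-D3(BJ)/def2-SVP in the gas phase, and a barrier is counted from the minimum at the reactant end of the path. The climb for the shift of H1 comes out as a 79.7 kcal/mol barrier in electronic energy above the minimum at the reactant end of the path at ωB97M-V/def2-TZVP//B3LYP-D3(BJ)/def2-SVP in the gas phase. And where does the path end? The product end gives a reaction energy of 47.2 kcal/mol in electronic energy between the minima at the two ends of the path at ωB97M-V/def2-TZVP//B3LYP-D3(BJ)/def2-SVP in the gas phase.

Now step back and put the opening question again. Had you held only the drawings, what was there to lean on? A set of related reactions, computed beforehand. What do its members share, and which reactions were counted?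

What makes these reactions one class: N6-H1 forms, and C1-H1 breaks; one reactant molecule; the data set of Grambow, Pattanaik and Green, computed anew at B3LYP-D3(BJ)/def2-SVP. Nothing else is shared by rule. The numbers of the class are counted over 52 of the reactions of this class from the data set of Grambow, Pattanaik and Green that we have computed anew, drawn by lot, each with a path of our own that joins its two ends.

Over that set you find a median barrier of the class of 69.9 kcal/mol in electronic energy above the minimum at the reactant end of the path. That median is the anchor; it is not this reaction's barrier. How wide is the spread upward? The set has a 90th-percentile barrier of the class of 83.9 kcal/mol.

What does this give for our molecule? Here the class card's estimate of 69.8 kcal/mol for the barrier in electronic energy above the minimum at the reactant end of the path at ωB97M-V/def2-TZVP//B3LYP-D3(BJ)/def2-SVP in the gas phase, made without this reaction, came out 9.9 kcal/mol too low. How well does this way of estimating work across the set itself? The test yields a mean absolute error of 6.9 kcal/mol for the card's own estimate of the barrier in electronic energy (the median of the other members), each member left out in turn, and for 13% of the members the left-out estimate lies within two kcal/mol of the calculated barrier.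

The lengths remain. For the forming bond the set shows a median N6-H1 length of 1.18 Å at the transition states of the class, between a 10th-percentile N6-H1 length of 1.15 Å and a 90th-percentile N6-H1 length of 1.27 Å. For the bond to nitrogen in our case, the class card's estimate of 1.18 Å for N6-H1 at the transition state, made without this reaction, came out 0.01 Å too short. For the bond to carbon, the class card's estimate of 1.39 Å for C1-H1 at the transition state, made without this reaction, came out 0.01 Å too long. The optimised saddle point of this reaction itself has N6-H1 at 1.19 Å and C1-H1 at 1.38 Å at the transition state.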